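`COC/[CH:6]=[CH:8]\[CH2:5][O:2][C:3](C(F)(F)F)=[NH:4]`

Note to self on this rearrangement, starting from the drawing. C3 carries the trifluoromethyl group, with a double bond to N4 and a single bond to O2. O2 sits on the methylene carbon C5, and C5 sits on the alkene carbon C8. The other alkene carbon, C6, carries the methoxymethyl group, drawn cis to C5. Written out, the step is `COC/[CH:6]=[CH:8]\[CH2:5][O:2][C:3](C(F)(F)F)=[NH:4]>>COC[C@H:6]([CH:8]=[CH2:5])[NH:4][C:3](C(F)(F)F)=[O:2]`. The step drawn here, read from left to right, is a [3,3]-sigmatropic rearrangement of an allylic imidate to an amide (the Overman type).

Reading across the arrow: N4-C6 forms and O2-C5 breaks. C3-O2 rises to a double bond and C5-C8 rises to a double bond, while N4-C3 drops to a single bond and C8-C6 drops to a single bond. At the transition state the reacting atoms form a ring of six atoms, a chair.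

So what should the step cost, and where should it end? The forecaster reasoned that an amide carbonyl should be considerably more stable than the imidate carbon-nitrogen double bond, and that the reaction should run downhill. The forecaster thought that the trifluoromethyl group on C3 would help the oxygen depart and lower the barrier against an unsubstituted imidate. It judged that the cis methoxymethyl group would have to sit pseudoaxial in the chair and nudge the barrier upward against the trans isomer.

Now the numbers. The setting, unless another is named: electronic energy, ωB97M-V/def2-TZVP//B3LYP-D3(BJ)/def2-SVP, the gas phase, with a barrier measured from the reactant at its lowest located minimum. For the chair the calculation gives a barrier that comes to 35.3 kcal/mol above the reactant at its lowest located minimum, in electronic energy at ωB97M-V/def2-TZVP//B3LYP-D3(BJ)/def2-SVP in the gas phase. For the climb itself, the blind forecast of 28.0 kcal/mol for the barrier in electronic energy above the reactant at its lowest located minimum at ωB97M-V/def2-TZVP//B3LYP-D3(BJ)/def2-SVP in the gas phase came out 7.3 kcal/mol too low.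

Next, the kinds of energy, one at a time. Zero-point energy comes first, with a barrier that comes to 34.6 kcal/mol above the reactant at its lowest located minimum, in electronic energy with zero-point energy at ωB97M-V/def2-TZVP//B3LYP-D3(BJ)/def2-SVP in the gas phase. Enthalpy is next, with a barrier that comes to 33.9 kcal/mol above the reactant at its lowest located minimum, in enthalpy at ωB97M-V/def2-TZVP//B3LYP-D3(BJ)/def2-SVP in the gas phase. The activation quantity that speaks directly to a rate is the gap between the transition state and the reactant with thermal motion and entropy counted in. In harmonic form it stands as a barrier that comes to 37.5 kcal/mol above the reactant at its lowest located minimum, in free energy (harmonic, 1 atm) at ωB97M-V/def2-TZVP//B3LYP-D3(BJ)/def2-SVP in the gas phase. At B3LYP-D3(BJ)/def2-SVP in the gas phase, free energy (harmonic, 1 atm) in place of electronic energy raises the barrier, counted from the reactant at its lowest located minimum, by 2.2 kcal/mol. Treating the low modes after Grimme gives a barrier that comes to 36.2 kcal/mol above the reactant at its lowest located minimum, in free energy (low modes after Grimme, 1 atm) at ωB97M-V/def2-TZVP//B3LYP-D3(BJ)/def2-SVP in the gas phase. At B3LYP-D3(BJ)/def2-SVP in the gas phase, free energy (low modes after Grimme, 1 atm) in place of electronic energy moves the barrier, counted from the reactant at its lowest located minimum, by 0.9 kcal/mol: the two values count as about the same. The standard state comes last, with a barrier that comes to 37.5 kcal/mol above the reactant at its lowest located minimum, in free energy (harmonic, 1 M) at ωB97M-V/def2-TZVP//B3LYP-D3(BJ)/def2-SVP in the gas phase. The low-mode counterpart is a barrier that comes to 36.2 kcal/mol above the reactant at its lowest located minimum, in free energy (low modes after Grimme, 1 M) at ωB97M-V/def2-TZVP//B3LYP-D3(BJ)/def2-SVP in the gas phase.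

All of these count from the reactant at its lowest located minimum. The path itself starts somewhere else, and that start is a zero of its own. Counted from there, the calculation has a barrier that comes to 27.6 kcal/mol above the minimum at the reactant end of the path, in electronic energy at ωB97M-V/def2-TZVP//B3LYP-D3(BJ)/def2-SVP in the gas phase.

Now where the step leads. The step ends with a -18.0 kcal/mol reaction energy between the reactant and the product, each at its lowest located minimum, in electronic energy at ωB97M-V/def2-TZVP//B3LYP-D3(BJ)/def2-SVP in the gas phase. The blind forecast of -18.0 kcal/mol for the reaction energy in electronic energy between the reactant and the product, each at its lowest located minimum at ωB97M-V/def2-TZVP//B3LYP-D3(BJ)/def2-SVP in the gas phase came out exactly right, which counts as a hit. The path closes on a -20.3 kcal/mol reaction energy between the minima at the two ends of the path, in electronic energy at ωB97M-V/def2-TZVP//B3LYP-D3(BJ)/def2-SVP in the gas phase. The calculation also holds a -20.3 kcal/mol reaction energy between the minima at the two ends of the path, in electronic energy at B3LYP-D3(BJ)/def2-SVP in the gas phase.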